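Start with the groups in the drawing: `N#Cc1cccc([C:5]#[N+:8][O-:4])c1.COC(=O)[C:7]#[C:6]C(F)(F)F>>COC(=O)[c:7]1[c:5](-c2cccc(C#N)c2)[n:8][o:4][c:6]1C(F)(F)F`. The step drawn here, read from left to right, is a 1,3-dipolar cycloaddition of a nitrile oxide to an alkyne.

The nitrile oxide has three reacting atoms in a chain: C5, N8 and O4. C5 carries a benzene ring, and that ring has a cyano group in the meta position. C5 is triple-bonded to N8, N8 has the formal positive charge, and O4, at the end of the chain, has the formal negative charge. The other molecule is an alkyne with two different ends. C7 carries a methyl ester group, joined through its carbonyl carbon, and C6 carries a trifluoromethyl group. Neither alkyne carbon has a hydrogen on it. The cyano group, the methyl ester group and the trifluoromethyl group are drawn the same on both sides of the arrow, and the benzene ring is too.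

The alkyne's ends differ, so the drawing has to say which end meets which atom of the chain. It pairs C5 with C7 and O4 with C6. Two bonds form: C5-C7 is a new carbon-carbon bond and O4-C6 is a new carbon-oxygen bond. C5-N8 and C7-C6 are both drawn as triple bonds in the starting molecules, and neither is a triple bond in the product. N8 and O4 remain bonded to each other.

What is new in the product is an isoxazole ring running through C5, N8, O4, C6 and C7, with no formal charges left on N8 or O4. C5 now bears the benzene ring, C7 the ester and C6 the trifluoromethyl group.

Both barriers count from the separated molecules, at B3LYP-D3(BJ)/def2-SVP in the gas phase, with geometries and harmonic frequencies of that level; in this class two molecules meet at the saddle point. The energy that vibrations keep at absolute zero, the zero-point energy, differs between starting point and saddle point: that difference is added. This reaction's barrier: 4.3 kcal/mol in electronic energy, 4.7 kcal/mol with zero-point energy; the correction is +0.4 kcal/mol. 118 reactions counted for the class: a median correction of +0.6 kcal/mol, four in five between +0.3 kcal/mol and +1.0 kcal/mol. A margin of 0.4 kcal/mol around the electronic barrier plus 0.6 kcal/mol took in at least four in five of these reactions: keep it for a further reaction. 4.3 kcal/mol plus 0.6 kcal/mol makes 4.9 kcal/mol; computed: 4.7 kcal/mol; the gap, 0.2 kcal/mol, lies inside the margin.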